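The 1,3-dioxolan-2-yl member: `O=[C:8]1[CH:1]=[CH:6][C@H:3]1C1OCCO1>>O=[C:8]=[CH:1]/[CH:6]=[CH:3]\C1OCCO1`. The trimethylsiloxy member: `C[Si](C)(C)O[C@@H:3]1[CH:6]=[CH:1][C:8]1=O>>C[Si](C)(C)O/[CH:3]=[CH:6]\[CH:1]=[C:8]=O`. The two reactions drawn here belong to one class: read from left to right, each is an electrocyclic ring opening of a cyclobutenone to a vinylketene.

The 1,3-dioxolan-2-yl member and the trimethylsiloxy member share one core: a four-membered ring of carbon atoms that holds a ketone and a carbon-carbon double bond. Around this ring, C8 is the carbonyl carbon, C1 and C6 carry the ring's double bond, and C3 is the saturated carbon, joined to C6 and C8 and bearing one hydrogen and the group that varies. C3 is drawn as a stereocentre in each reactant. The drawn change is the same in both reactions: C8-C3 breaks and the ring opens. No bond forms between atoms that were apart. C8-C1 rises to a double bond, C6-C3 rises to a double bond, and C1-C6 drops to a single bond. The one group that is changed stands directly on C3, an atom of the breaking bond. The 1,3-dioxolan-2-yl member carries there a five-membered ring of three carbon atoms and two oxygen atoms, bound through the carbon between the two oxygens. The trimethylsiloxy member carries there an oxygen atom, which is bound in turn to a silicon atom with three methyl groups. Each product is an open chain: C8 holds its oxygen at one end as the ketene unit, and C3 with its group stands at the other.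

At 1.0 kcal/mol or less a gap counts as too close to call; every barrier below is an electronic energy at B3LYP-D3(BJ)/def2-SVP; the zero of both barriers is the reactant at its lowest located minimum; no structure is optimised anew in the solvent model: the geometries are the gas-phase ones.

The 1,3-dioxolan-2-yl member comes to a barrier of 27.9 kcal/mol in the gas phase, the trimethylsiloxy member to one of 34.1 kcal/mol: the 1,3-dioxolan-2-yl member has the lower one, by 6.2 kcal/mol.

In a conductor-like polarizable continuum model of acetonitrile one finds a barrier of 28.7 kcal/mol for the 1,3-dioxolan-2-yl member and of 34.8 kcal/mol for the trimethylsiloxy member: the two lie 6.1 kcal/mol apart, and the 1,3-dioxolan-2-yl member has the lower barrier.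

With the change of medium the 1,3-dioxolan-2-yl member's barrier moves by +0.8 kcal/mol and the trimethylsiloxy member's by +0.7 kcal/mol; with its sign, as the trimethylsiloxy member's barrier less the 1,3-dioxolan-2-yl member's, the gap reads +6.2 kcal/mol and then +6.1 kcal/mol: a move of 0.1 kcal/mol.

Across 350 counted pairs of 307 reactions in this class, the median size of a barrier's move is 1.4 kcal/mol, that of a gap's move 0.4 kcal/mol; 0.7 kcal/mol or less holds for eight of ten gaps; counted over the 237 pairs whose gap is called in the gas phase: the same order in the conductor-like model of acetonitrile in 213, the other order in none, too close to call in 24; this pair is one of those counted.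

As for a further pair of this class, the gap in the conductor-like model of acetonitrile is estimated as the gap in the gas phase, plus or minus 0.7 kcal/mol in eight cases of ten; a single barrier is another matter: its median move, 1.4 kcal/mol, is at least twice the gap's, 0.4 kcal/mol; how true the continuum model is lies outside these numbers.

The gap of this pair moves by 0.1 kcal/mol, which lies within the 0.7 kcal/mol of eight in ten; and the order stands: the lower barrier is the 1,3-dioxolan-2-yl member's in the gas phase and in the conductor-like model of acetonitrile.

How often such an estimate holds was counted on some computed cases of the class; for further cases it may hold less often.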